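Take the left-hand structure, `c1ccc([C@H:3]([CH:1]=[CH2:2])[O:4][C:5]#[N:9])nc1`, and start at C3. What does C3 carry? It holds one hydrogen, a pyridine ring, the vinyl group made of C1 and C2, and the oxygen O4. The pyridine ring is joined to C3 through the ring carbon next to the ring nitrogen. O4 in turn carries a cyano group, with C5 as its carbon and N9 as its nitrogen. You are looking at an allyl cyanate, and C3 is a stereocentre as drawn.

Now walk along the chain: N9, C5, O4, C3, C1, C2. That makes six atoms, with a nitrogen at one end and the terminal methylene carbon C2 at the other. What happens when those two ends meet? Here is the step as drawn: `c1ccc([C@H:3]([CH:1]=[CH2:2])[O:4][C:5]#[N:9])nc1>>c1ccc(/[CH:3]=[CH:1]/[CH2:2][N:9]=[C:5]=[O:4])nc1`.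

Read the right-hand side atom by atom. N9 is now bonded to C2, and O4 is no longer bonded to C3. The cyano group has become an isocyanate group, with C5 standing between N9 and O4 and a double bond on each side of it. Where has the carbon-carbon double bond gone? It now lies between C3 and C1, drawn trans, directly on the pyridine ring, and C2 is a methylene carbon joined to nitrogen. C3 is no longer a stereocentre. The pyridine ring is the same on both sides of the arrow.

How many bonds are made and broken? One forms and one breaks, and four others of the chain change their order. At the saddle point the six reacting atoms form a ring. How high is the barrier to reach it?

Each number in a solvent rests on single points at the gas-phase geometries, in electronic energy at B3LYP-D3(BJ)/def2-SVP, and is set against the gas phase; the barrier is counted from the minimum at the reactant end of the path; up to 0.5 kcal/mol counts as about the same. The calculation finds a barrier of 8.6 kcal/mol in the gas phase. Acetonitrile lowers the barrier by 2.1 kcal/mol in the conductor-like model and lowers it by 2.7 kcal/mol in SMD. Toluene lowers the barrier by 1.1 kcal/mol in the conductor-like model and lowers it by 1.6 kcal/mol in SMD. Of the two solvents in the conductor-like model, acetonitrile gives the lower barrier, by 1.0 kcal/mol. By charge is meant the IAO charge. The labelled atoms are C1 and C2 of the vinyl group, the ring-bearing carbon C3, the oxygen O4, and the cyano carbon C5 and nitrogen N9; at them N9-C2 forms, O4-C3 breaks, C5-O4 and C3-C1 each rise to a double bond, N9-C5 drops to a double bond, and C1-C2 drops to a single bond. At the transition state the labelled atoms bear about as much charge, signs aside, as at the reactant end of the path. Take 100 steps computed alike whose labelled atoms bear about as much charge, signs aside, at the transition state: acetonitrile in the conductor-like model lowers the barrier in 54 of them, leaves it about the same in 33 and raises it in 13; this step is among the 54 with the lower barrier; in SMD acetonitrile lowers this step's barrier.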